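The reactant `O=[C:2]1[CH:1]=[C:5](Cl)[C@@H:4]1F` is a four-membered ring with a carbonyl group. C2 is the carbonyl carbon. C1 carries a hydrogen and is joined to C5 by the ring double bond, and C5 carries the chlorine. C4 is the saturated ring carbon, with fluorine and hydrogen on it, and it is joined to both C2 and C5. As drawn, the step is `O=[C:2]1[CH:1]=[C:5](Cl)[C@@H:4]1F>>O=[C:2]=[CH:1]/[C:5](Cl)=[CH:4]/F`. As drawn, from left to right, this step is an electrocyclic ring opening of a cyclobutenone to a vinylketene. The C2-C4 bond breaks, C2-C1 rises to a double bond, C5-C4 rises to a double bond, and C1-C5 drops to a single bond.

From the structures one would ask how the groups on C4 should rotate. The forecaster reasoned that the fluorine would rotate outward and the hydrogen inward. It reasoned that outward motion should suit a lone-pair donor like fluorine. The forecaster reasoned that the energy released by opening the ring would work against the loss of a carbon-carbon sigma bond. It expected the outward fluorine to trim the barrier. The forecaster judged the chlorine on C5 unimportant, because that carbon would stay vinylic on both sides. For the energy of the whole step, the forecaster reasoned that the ring would be traded for a conjugated ketene with a cumulated system of some cost. It expected the move of fluorine from a saturated carbon onto an alkene carbon to help mildly. The forecaster concluded that the step should end below the reactant.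

From here on, barriers are counted from the reactant at its lowest located minimum; unless something else is named they are given in electronic energy, in the gas phase, at ωB97M-V/def2-TZVP//B3LYP-D3(BJ)/def2-SVP. With the saddle point and the minima on both sides kept as optimised at B3LYP-D3(BJ)/def2-SVP, the barrier in electronic energy above the reactant at its lowest located minimum in the gas phase comes to 21.0 kcal/mol at B3LYP-D3(BJ)/def2-SVP, 20.2 kcal/mol at B3LYP-D3(BJ)/def2-TZVP, 24.3 kcal/mol at M06-2X/6-311+G(d,p), 24.9 kcal/mol at M06-2X/6-31G(d) and 25.0 kcal/mol at ωB97M-V/def2-TZVP. The blind forecast of 26.0 kcal/mol for the barrier in electronic energy above the reactant at its lowest located minimum at ωB97M-V/def2-TZVP//B3LYP-D3(BJ)/def2-SVP in the gas phase came out 1.0 kcal/mol too high, which counts as a hit.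

Each of the other levels can be set against the one that made the geometries. The first comparison keeps the functional: set against B3LYP-D3(BJ)/def2-SVP, B3LYP-D3(BJ)/def2-TZVP//B3LYP-D3(BJ)/def2-SVP moves the barrier, counted from the reactant at its lowest located minimum, by 0.8 kcal/mol, which counts as about the same, both in electronic energy in the gas phase. Changing the functional brings a further entry: set against B3LYP-D3(BJ)/def2-SVP, M06-2X/6-311+G(d,p)//B3LYP-D3(BJ)/def2-SVP raises the barrier, counted from the reactant at its lowest located minimum, by 3.3 kcal/mol, both in electronic energy in the gas phase. The same functional with its second basis set gives a further comparison, in which set against B3LYP-D3(BJ)/def2-SVP, M06-2X/6-31G(d)//B3LYP-D3(BJ)/def2-SVP raises the barrier, counted from the reactant at its lowest located minimum, by 3.9 kcal/mol, both in electronic energy in the gas phase.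

The medium comes last, in four comparisons. Going from the gas phase to a conductor-like polarizable continuum model of acetonitrile at B3LYP-D3(BJ)/def2-SVP, in electronic energy, raises the barrier, counted from the reactant at its lowest located minimum, by 1.6 kcal/mol. With the second model of that solvent, going from the gas phase to the SMD (solvation model based on density) continuum model of acetonitrile at B3LYP-D3(BJ)/def2-SVP, in electronic energy, raises the barrier, counted from the reactant at its lowest located minimum, by 2.3 kcal/mol. The other solvent supplies a further pair. Going from the gas phase to a conductor-like polarizable continuum model of toluene at B3LYP-D3(BJ)/def2-SVP, in electronic energy, moves the barrier, counted from the reactant at its lowest located minimum, by 0.9 kcal/mol, which counts as about the same. Alongside it, going from the gas phase to the SMD (solvation model based on density) continuum model of toluene at B3LYP-D3(BJ)/def2-SVP, in electronic energy, raises the barrier, counted from the reactant at its lowest located minimum, by 1.6 kcal/mol.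

What remains is where the step leads. The path ends with a reaction energy of 0.3 kcal/mol in electronic energy between the minima at the two ends of the path at ωB97M-V/def2-TZVP//B3LYP-D3(BJ)/def2-SVP in the gas phase. It also has a reaction energy of -2.2 kcal/mol in electronic energy between the minima at the two ends of the path at B3LYP-D3(BJ)/def2-SVP in the gas phase. The step has a reaction energy of -0.1 kcal/mol in electronic energy between the separate, relaxed molecules of the two sides at ωB97M-V/def2-TZVP//B3LYP-D3(BJ)/def2-SVP in the gas phase. The blind forecast of -4.0 kcal/mol for the reaction energy in electronic energy between the separate, relaxed molecules of the two sides at ωB97M-V/def2-TZVP//B3LYP-D3(BJ)/def2-SVP in the gas phase came out 3.9 kcal/mol too low.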